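Notes to self on the ring contraction `N[c:1]1[cH:4][nH][nH:6][c:8]1=[O:2]>>N[C:1]([CH:4]1N[NH:6]1)=[C:8]=[O:2]`. On seeing the structures, the forecaster thought that nothing here would be easy. Before its reasoning, the bookkeeping as drawn. The reactant `N[c:1]1[cH:4][nH][nH:6][c:8]1=[O:2]` is a five-membered ring with two neighbouring nitrogen atoms, an amino group on C1 and the exocyclic oxygen O2 on C8. In the product `N[C:1](=[C:8]=[O:2])[CH:4]1N[NH:6]1` N6 is bonded to C4. C4 also carries the other ring nitrogen, so a three-membered ring of C4 and the two nitrogen atoms is there. N6-C4 forms and N6-C8 breaks. C8 is left with C1 and O2 as its only neighbours, as the middle carbon of a ketene unit, and C1 keeps its amino group.

Now the forecast. The forecaster reasoned that the reactant would give up the delocalisation of its ring, with the amino group and the carbonyl group conjugated through it. It argued that the product should be costly on several counts: a small ring, two nitrogen lone pairs pressed next to each other, and a ketene in place of a ring amide. The forecaster concluded that the step should be strongly uphill. It inferred from this that the transition state should look like the product, so a late one was expected. For the geometry, the forecaster pictured the new bond to C4 as stretched only somewhat beyond its final ring length. It thought that the old bond to C8 would be well on the way to being severed. The barrier was expected to be very high for an intramolecular step, since the forecaster thought that nothing would stabilise the ketene.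

On to the calculation, geometry to start with. At the saddle point the reacting atoms form a ring of four atoms, N6, C4, C1 and C8. For reference, the finished bond in the optimised product has N6-C4 at 1.44 Å at the product end of the path. The saddle point itself shows N6-C4 at 1.93 Å at the transition state. On that distance, the forecast of 1.75 Å for N6-C4 is 0.18 Å shorter than the calculated value. The bond that goes starts with N6-C8 at 1.39 Å at the reactant end of the path. The optimised saddle point has N6-C8 at 2.49 Å at the transition state. The forecast of 2.00 Å for N6-C8 is 0.49 Å shorter than the calculated value.

Next question: how far along are the two bonds? A convention to note here: by bond order is meant the Wiberg bond order in the IAO basis, by charge the IAO charge, at B3LYP-D3(BJ)/def2-SVP. In these terms N6-C4 has covered 51% of the way to its product bond order at the transition state, and N6-C8 has covered 86% of the way to its product bond order. Averaged, the two forming and breaking bonds have made 68% of their change in bond order on average. As for the sequence, along the path N6-C4 lags behind N6-C8, and along the path the bonds change in one stage. The ketene end at the same point carries a C8-C1 bond order of 1.48 at the transition state and a C8-O2 bond order of 2.03. Where the saddle point sits on the path: the blind forecast that the transition state would be late holds: the saddle point is late.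

The charges on the migrating nitrogen are worth keeping too. N6 goes from a charge of -0.26 e on N6 at the reactant end of the path to a charge of -0.49 e on N6 at the transition state. Its new partner C4 goes from a charge of -0.13 e on C4 at the reactant end of the path to a charge of 0.12 e on C4 at the transition state.

Finally the energies, with the convention written down once: unless something else is named, an energy here is an electronic energy at ωB97M-V/def2-TZVP on geometries from B3LYP-D3(BJ)/def2-SVP in the gas phase, and a barrier is counted from the minimum at the reactant end of the path. From end to end the step has a reaction energy in electronic energy between the minima at the two ends of the path at ωB97M-V/def2-TZVP//B3LYP-D3(BJ)/def2-SVP in the gas phase that comes to 55.6 kcal/mol. Two other functionals as a cross-check on the climb: one gives a barrier in electronic energy above the minimum at the reactant end of the path at B3LYP-D3(BJ)/def2-SVP in the gas phase that comes to 99.0 kcal/mol. The other gives a barrier in electronic energy above the minimum at the reactant end of the path at M06-2X/def2-TZVP//B3LYP-D3(BJ)/def2-SVP in the gas phase that comes to 98.7 kcal/mol. The reference value is a barrier in electronic energy above the minimum at the reactant end of the path at ωB97M-V/def2-TZVP//B3LYP-D3(BJ)/def2-SVP in the gas phase that comes to 96.9 kcal/mol. For my calibration, the blind forecast of 65.0 kcal/mol for the barrier in electronic energy above the minimum at the reactant end of the path at ωB97M-V/def2-TZVP//B3LYP-D3(BJ)/def2-SVP in the gas phase lies 31.9 kcal/mol under the calculated value.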